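`CC(C)/[CH:4]=[S+:5]/[O-:3].C/[CH:1]=[CH:8]/OC(F)(F)F>>CC(C)[C@@H:4]1[S:5][O:3][C@@H:8](OC(F)(F)F)[C@@H:1]1C`

`CC(C)/[CH:4]=[S+:5]/[O-:3].C/[CH:1]=[CH:8]/C>>CC(C)[C@@H:4]1[S:5][O:3][C@@H:8](C)[C@@H:1]1C`

One class holds both reactions shown: taken from left to right as drawn, either one is a 1,3-dipolar cycloaddition of a sulfine (a thiocarbonyl oxide) to an alkene.

Same in both: the left-hand side holds one sulfine, with an isopropyl group on C4, a double bond between C4 and S5, and O3 bonded to S5, a positive formal charge on S5 and a negative one on O3. Its partner on the left is in each case an alkene with a double bond between C1 and C8 and a methyl group on C1. The right-hand side of each reaction is a single molecule, a saturated five-membered ring running C4, S5, O3, C8, C1 and back to C4. Two bonds form, in both members: C4-C1 and O3-C8. C4-S5 drops to a single bond, and so does C1-C8. Both formal charges are gone on the right, and no link between two atoms is lost. The one group changed stands on C8: the trifluoromethoxy member has a trifluoromethoxy group there, bonded through its oxygen, and the methyl member has a methyl group, bonded through its carbon. On the left C8 is an alkene carbon; on the right it is the ring carbon bonded to O3 and C1. On both sides, then, the group sits directly on an atom whose bonds change.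

The reaction energies compared are electronic ones, for the gas phase; reaction energies are ranked with their signs, the more negative being the lower, and not ranked at 1.0 kcal/mol or less apart; both reaction energies are defined alike: the difference between the separate, relaxed molecules of the two sides, with the left-hand side subtracted; the same structures, those optimised at B3LYP-D3(BJ)/def2-SVP, are used at both levels.

At M06-2X/def2-TZVP the reaction energy of the trifluoromethoxy member is -42.5 kcal/mol and that of the methyl member -36.7 kcal/mol, so that the trifluoromethoxy member lies 5.8 kcal/mol lower.

For the reaction energy at ωB97M-V/def2-TZVP the calculation returns -41.9 kcal/mol for the trifluoromethoxy member and -35.7 kcal/mol for the methyl member, so that the trifluoromethoxy member lies 6.2 kcal/mol lower.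

On paper, the methyl member's reaction forwards and the trifluoromethoxy member's backwards add up to an exchange, whose energy is the methyl member's reaction energy less the trifluoromethoxy member's.

The trifluoromethoxy member's reaction energy shifts by +0.6 kcal/mol between M06-2X/def2-TZVP and ωB97M-V/def2-TZVP; the methyl member's shifts by +1.0 kcal/mol; the difference was +5.8 kcal/mol and becomes +6.2 kcal/mol: a change of 0.4 kcal/mol.

From 376 reactions of this class 480 pairs were formed and counted: this change of level shifts a reaction energy by 0.6 kcal/mol and the difference within a pair by 0.3 kcal/mol, median sizes; in eight pairs out of ten the difference changes by at most 0.7 kcal/mol; of 354 pairs with a lower member at M06-2X/def2-TZVP, that member is still the lower at ωB97M-V/def2-TZVP in 334, the other one in none, and the call is too close in 20; this pair is part of that count.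

Looking ahead to the next pair of this class, the difference at M06-2X/def2-TZVP serves as the estimate at ωB97M-V/def2-TZVP, to within 0.7 kcal/mol eight times out of ten; of the 354 ranked pairs the ranking survives in 334; the 0.3 kcal/mol of a difference compares with 0.6 kcal/mol for a reaction energy on its own: at least double; whether either level is right in itself, these counts do not say.

This pair's own difference changes by 0.4 kcal/mol between the two settings, within the rule's 0.7 kcal/mol; the ranking is the same both times: the trifluoromethoxy member lies lower at M06-2X/def2-TZVP and at ωB97M-V/def2-TZVP.

How often such an estimate holds was counted on some computed cases of the class; for further cases it may hold less often.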